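`C[S@+:8]([CH2-:4])[CH2:7][CH2:5]c1cccc(F)c1`

Sulfur S8 in `[CH2-:4][S@@+:8](C)[CH2:7][CH2:5]c1cccc(F)c1` bears a formal positive charge and three carbons: a methyl group, the methylene C4 with a formal negative charge, and the methylene C7 at the start of a two-carbon chain. The other carbon of that chain, C5, is a benzylic methylene: it holds H5, another hydrogen and a six-membered aromatic ring with fluorine meta to the chain. The step as drawn is `C[S@+:8]([CH2-:4])[CH2:7][CH2:5]c1cccc(F)c1>>C[S:8][CH3:4].Fc1cccc([CH:5]=[CH2:7])c1`. The step drawn here, read from left to right, is an alpha',beta elimination of a free sulfonium ylide over five centres, the ylide carbon taking the beta hydrogen, giving an alkene and a sulfide. Five atoms take part, linked in the reactant as C4 to S8, S8 to C7, C7 to C5 and C5 to H5. H5-C5 breaks and C7-S8 breaks, which parts the sulfur from the chain. H5-C4 forms, and C5-C7 rises to a double bond. The new bond to H5 makes C4 a methyl group on neutral sulfur, in `CSC`. The new double bond in `[CH2:7]=[CH:5]c1cccc(F)c1` leaves C5 with the ring and one hydrogen, and C7 as a terminal methylene. Geometries from B3LYP-D3(BJ)/def2-SVP; on them electronic energies in the gas phase, barriers from the reactant at its lowest located minimum. This step's barrier is 9.3 kcal/mol at B3LYP-D3(BJ)/def2-SVP and 12.7 kcal/mol at B3LYP-D3(BJ)/def2-TZVP: it moves by +3.4 kcal/mol. The median move among 62 steps of its class computed alike is +3.5 kcal/mol; eight of ten of those steps lie between +3.1 kcal/mol and +4.0 kcal/mol: this step lies inside that span. What carries over to a next step computed alike is the barrier at B3LYP-D3(BJ)/def2-SVP plus the class's median, with an allowance of 0.5 kcal/mol, as an estimate of the barrier at B3LYP-D3(BJ)/def2-TZVP: eight of ten or more of the steps counted came within the allowance. The bare distance between this step's two barriers is 3.4 kcal/mol; after the median is added the sum, 12.8 kcal/mol, stands 0.1 kcal/mol away, within the allowance. This step belongs to the 62 steps counted.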